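We have this step on the board: `N[C:7](N)=[C:4]1C[C:2]1(N)[NH2:8]>>N[C:7](N)([C:4]1=[C:2](N)C1)[NH2:8]`.

The forecaster thought immediately of one amino group walking across an allylic frame. Let us read the drawing together. The three-membered ring holds C2, C4 and a methylene carbon. C2 carries two amino groups, and one of them is N8. C4 has a double bond out of the ring to C7, which carries two amino groups of its own. Across the arrow C2-N8 breaks, C7-N8 forms, C4-C7 drops to a single bond and C2-C4 rises to a double bond inside the ring. C7 ends with three amino groups and C2 with one.

The forecaster pictured N8 bridging C2 and C7 over C4 in a ring of four atoms. The forecaster reasoned that C2-N8 should loosen heterolytically, with N8 leaving with its electron pair. The forecaster thought that the remaining amino group on C2 and the double bond should spread the positive charge over C2, C4 and C7. The forecaster judged that this spreading would keep the barrier out of the range of a forbidden concerted shift. The forecaster expected the bridging geometry and the separation of charge to exact their price all the same. The forecaster expected the double bond inside the small ring of the product to make the step uphill, and it reasoned that the transition state should therefore sit toward the product. The forecaster concluded with a figure for the barrier, one distance each for C2-N8 and C7-N8, and a late transition state.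

Now we turn to the energies, and we ask how high the climb is. Energies are given in electronic energy at M06-2X/def2-TZVP//B3LYP-D3(BJ)/def2-SVP in the gas phase, unless something else is named, and a barrier is counted from the minimum at the reactant end of the path. On the geometries optimised at B3LYP-D3(BJ)/def2-SVP, the saddle point's and those of the minima on both sides, the barrier in electronic energy above the minimum at the reactant end of the path in the gas phase comes to 64.0 kcal/mol at B3LYP-D3(BJ)/def2-SVP, 61.2 kcal/mol at ωB97M-V/def2-TZVP and 63.7 kcal/mol at M06-2X/def2-TZVP. The blind forecast of 38.0 kcal/mol for the barrier in electronic energy above the minimum at the reactant end of the path at M06-2X/def2-TZVP//B3LYP-D3(BJ)/def2-SVP in the gas phase was 25.7 kcal/mol too low. The other end of the path goes on the board too, with a reaction energy in electronic energy between the minima at the two ends of the path at M06-2X/def2-TZVP//B3LYP-D3(BJ)/def2-SVP in the gas phase that comes to 11.2 kcal/mol.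

Next comes the geometry, and we take the bond that is lost. The optimised structures carry a C2-N8 distance of 1.45 Å at the reactant end of the path and a C2-N8 distance of 1.85 Å at the transition state. The forecast of 2.15 Å for C2-N8 was 0.30 Å too long. Now we look at the bond that closes. The path has a C7-N8 distance of 1.46 Å at the product end of the path and a C7-N8 distance of 1.61 Å at the transition state. The forecast of 2.00 Å for C7-N8 was 0.39 Å too long. Side by side, C2-N8 at the transition state, 1.85 Å, is longer than C7-N8, 1.61 Å.

We turn to the bond orders. The charges are IAO charges and the bond orders are of Wiberg's kind, in the IAO basis, at B3LYP-D3(BJ)/def2-SVP. The calculation has a bond order of 0.78 for C7-N8 at the transition state and a bond order of 0.51 for C2-N8. In the carbon frame we find a bond order of 0.98 for C4-C7 and a bond order of 1.04 for C2-C4. C7-N8 stands at 78% of its change in bond order, and C2-N8 stands at 50% of its change in bond order. On average the two forming and breaking bonds stand at 64% of their change in bond order. Where on the path does that place the saddle point? The blind forecast that the transition state would be late holds: the saddle point is late.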